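A: What happens to the atoms in this step, and how high is its barrier?

B: Begin with the groups on the reacting atoms in the step as drawn: `CCC/[C:9](C)=[S+:7]/[O-:4].COC(=O)[CH:3]=[CH2:1]>>CCC[C@:9]1(C)[S:7][O:4][C@@H:3](C(=O)OC)[CH2:1]1`. In the sulfine, C9 carries a methyl group and a propyl group and is doubly bonded to S7, which has the formal positive charge; O4, bonded to S7, has the formal negative charge. In the alkene, C3 carries a methoxycarbonyl group and one hydrogen, and C1 is a methylene end. The step drawn here, read from left to right, is a 1,3-dipolar cycloaddition of a sulfine (a thiocarbonyl oxide) to an alkene. This sulfine has two forms, and this step starts from the one with the larger group on carbon across from the oxygen; its barrier and reaction energy count from that form alone. Two bonds form: C9-C1 joins the sulfine carbon to the methylene end, and O4-C3 joins the sulfine oxygen to the carbon with the ester group. C9-S7 drops to a single bond, and C1-C3 drops to a single bond. The product holds a new five-membered ring of C9, S7, O4, C3 and C1, with no formal charges. C9 now bears its methyl and propyl groups, S7 and C1; C3 bears the ester group, its hydrogen, O4 and C1; each is a stereocentre, drawn with a fixed configuration. The two barriers are taken from the separated molecules; one level serves throughout, B3LYP-D3(BJ)/def2-SVP in the gas phase, for geometries and harmonic frequencies too; in this class two molecules meet at the saddle point. This step's numbers are for its exo transition state. To the electronic barrier is added the change in zero-point energy, the energy that a molecule's vibrations keep even at absolute zero. This step's barrier: 9.5 kcal/mol in electronic energy, 11.2 kcal/mol with zero-point energy; the correction is +1.7 kcal/mol. Among 491 steps of this class the correction runs from +1.3 kcal/mol to +1.8 kcal/mol in four cases of five, with +1.5 kcal/mol as its median; the step told here lies inside that range. An estimate for a further step of the class: its electronic barrier and 1.5 kcal/mol on top, give or take 0.3 kcal/mol; at least four counted steps in five bear that out. For this step the sum is 11.0 kcal/mol, the computed barrier 11.2 kcal/mol: a gap of 0.2 kcal/mol, inside the margin. The def2-SVP basis is too small for the bonds of oxidised sulfur. On the same geometries the more reliable ωB97M-V/def2-TZVP gives this step an electronic barrier of 21.2 kcal/mol.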